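`C[C:5](C)=[C:9](O)[NH:4][CH3:1]`

A: Two bonds carry the step. C1-H1 breaks at the methyl group on nitrogen, and C5-H1 forms at the carbon that holds the two methyl groups. The reactant is `C[C:5](C)=[C:9](O)[NH:4][CH3:1]`, the product `C[CH:5](C)/[C:9](O)=[NH+:4]\[CH2-:1]`.

B: Then H1 travels from one end of a chain to the other. Which atoms lie between?

A: C1 is bonded to N4, N4 to C9, C9 to C5. With H1 bridging the ends, the reacting atoms form a ring of five atoms at the saddle point.

B: And the skeleton as drawn?

A: C9-C5 drops to a single bond. C9 is then drawn with a double bond to N4, which takes a positive formal charge, and C1 is left as a methylene end with a negative formal charge. The hydroxyl group stays on C9.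

B: Charges appear where the reactant had none. How high is the climb, and how does the number move from one level to another?

A: The convention comes before any number: barriers are counted from the minimum at the reactant end of the path; unless something else is named they are given in electronic energy, in the gas phase, at B3LYP-D3(BJ)/def2-SVP. The saddle point and the minima on both sides were optimised at that level, and every other level is a single point on those geometries. At the geometry's own level the calculation gives a barrier of 49.2 kcal/mol in electronic energy above the minimum at the reactant end of the path at B3LYP-D3(BJ)/def2-SVP in the gas phase. For the product end it gives a reaction energy of 33.8 kcal/mol in electronic energy between the minima at the two ends of the path at B3LYP-D3(BJ)/def2-SVP in the gas phase.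

B: Take the same functional with the same basis set next. What does it give?

A: The calculation gives a barrier of 49.9 kcal/mol in electronic energy above the minimum at the reactant end of the path at B3LYP/def2-SVP//B3LYP-D3(BJ)/def2-SVP in the gas phase. Against the geometry's own level, going from B3LYP-D3(BJ)/def2-SVP to B3LYP/def2-SVP//B3LYP-D3(BJ)/def2-SVP, in electronic energy in the gas phase, moves the barrier, counted from the minimum at the reactant end of the path, by 0.7 kcal/mol, which counts as about the same. The product end comes with a reaction energy of 34.0 kcal/mol in electronic energy between the minima at the two ends of the path at B3LYP/def2-SVP//B3LYP-D3(BJ)/def2-SVP in the gas phase.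

B: Now the two other functionals, each with the other basis set.

A: One of them yields a barrier of 53.3 kcal/mol in electronic energy above the minimum at the reactant end of the path at M06-2X/def2-TZVP//B3LYP-D3(BJ)/def2-SVP in the gas phase. As for the shift, going from B3LYP-D3(BJ)/def2-SVP to M06-2X/def2-TZVP//B3LYP-D3(BJ)/def2-SVP, in electronic energy in the gas phase, raises the barrier, counted from the minimum at the reactant end of the path, by 4.2 kcal/mol. Its product end comes with a reaction energy of 37.2 kcal/mol in electronic energy between the minima at the two ends of the path at M06-2X/def2-TZVP//B3LYP-D3(BJ)/def2-SVP in the gas phase.

B: And the remaining one?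

A: There the calculation gives a barrier of 52.2 kcal/mol in electronic energy above the minimum at the reactant end of the path at ωB97M-V/def2-TZVP//B3LYP-D3(BJ)/def2-SVP in the gas phase. As for its shift, going from B3LYP-D3(BJ)/def2-SVP to ωB97M-V/def2-TZVP//B3LYP-D3(BJ)/def2-SVP, in electronic energy in the gas phase, raises the barrier, counted from the minimum at the reactant end of the path, by 3.1 kcal/mol. For the product end it gives a reaction energy of 38.3 kcal/mol in electronic energy between the minima at the two ends of the path at ωB97M-V/def2-TZVP//B3LYP-D3(BJ)/def2-SVP in the gas phase.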